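Notes to self on one ring that opens two ways. One starting molecule, `C[C@@H:8]1[C:6](=O)[CH:3]=[C:7]1C=O`, and two products that differ in the geometry of the new alkene. The E-alkene path is `C[C@@H:8]1[C:6](=O)[CH:3]=[C:7]1C=O>>C/[CH:8]=[C:7](/C=O)[CH:3]=[C:6]=O`, and the Z-alkene path is `C[C@@H:8]1[C:6](=O)[CH:3]=[C:7]1C=O>>C/[CH:8]=[C:7](\C=O)[CH:3]=[C:6]=O`.

Read the drawing first. The reactant is a four-membered ring with a ketone carbonyl and a ring double bond. C6 is the carbonyl carbon, C8 carries the methyl group and a hydrogen, C3 carries a hydrogen, and C7 carries the formyl group. C8 is a stereocentre, and both paths leave from the same one. Nothing is added and nothing leaves: reactant and products are isomers.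

The same bond goes on both sides of the fork: C6-C8 breaks, and the ring opens to a chain. That chain runs from the methyl group through C8, C7 and C3 to C6, which ends as the middle carbon of a ketene, doubly bonded to C3 and to its oxygen. The formyl group stays on C7 and the methyl group stays on C8. The two products are connected alike, then, and differ as E-alkene and Z-alkene at C7-C8.

For the bookkeeping, bond orders are Wiberg bond orders in the IAO basis, at B3LYP-D3(BJ)/def2-SVP. Going by the computed orders, on both paths C6-C3 and C7-C8 each gain double-bond character, and C3-C7 drops to a single bond.

The drawing gives connections and leaves the energies open, so here are the questions. How far has C6-C8 stretched at each transition state? Where along its path does each transition state stand? How high is each barrier above the shared reactant? Which path has the lower one, and by how much? How do the two products compare in energy?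

Take the stretched bond. The optimised structure on the E-alkene path has a C6-C8 distance of 2.09 Å at the E-alkene transition state. Same bond, same question for the other branch: the Z-alkene path comes to a C6-C8 distance of 2.08 Å at the Z-alkene transition state. Placing each saddle point on its own path, the transition state is central in both paths.

Energies next. The setting, unless another is named: electronic energy, ωB97M-V/def2-TZVP//B3LYP-D3(BJ)/def2-SVP, the gas phase, with a barrier measured from the reactant at its lowest located minimum. Setting the two paths side by side, from the E-alkene path to the Z-alkene path the barrier in electronic energy above the reactant at its lowest located minimum at ωB97M-V/def2-TZVP//B3LYP-D3(BJ)/def2-SVP in the gas phase goes down by 3.6 kcal/mol, from 31.9 kcal/mol to 28.3 kcal/mol. For the verdict of the calculation, the Z-alkene path is favoured over the E-alkene path, of the paths computed.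

What sets the two transition states apart? Back to the stretched bond, and here C6-C8 at the E-alkene transition state, 2.09 Å, and that bond at the Z-alkene transition state, 2.08 Å, are about the same.

Now the far end of each path, the two products. In the calculation, the reaction energy in electronic energy between the reactant and the product, each at its lowest located minimum at ωB97M-V/def2-TZVP//B3LYP-D3(BJ)/def2-SVP in the gas phase on the Z-alkene path, -4.2 kcal/mol, is higher than that on the E-alkene path, -10.2 kcal/mol.

Last, the two barriers once more, at the level of the geometries: the barrier in electronic energy above the reactant at its lowest located minimum at B3LYP-D3(BJ)/def2-SVP in the gas phase on the Z-alkene path, 24.6 kcal/mol, is lower than that on the E-alkene path, 28.7 kcal/mol.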